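I look at the drawing before anything else: `CC(=O)c1ccc([C:7]2=[C:2](Cl)[CH2:3][O:6][C:8](=O)[CH2:5]2)cc1>>CC(=O)c1ccc([C:7]([C:2](Cl)=[CH2:3])=[CH2:5])cc1.O=[C:8]=[O:6]`. The ring on the left has six atoms: C7, C2, C3, O6, C8 and C5. C7 carries the benzene ring with its acetyl group. C2 carries the chlorine. C7 and C2 share the ring double bond. C3 is a methylene group between C2 and the ring oxygen O6. C5 is a methylene group between C7 and the carbonyl carbon C8.

Now I commit to the bookkeeping. Two bonds must break: C5-C8 and C3-O6. C5-C7 rises to a double bond. C2-C3 rises to a double bond. C7-C2 drops to a single bond. O6-C8 rises to a double bond, and C8 leaves with both its oxygens. The chlorine stays on C2, and the acetyl group stays as drawn.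

The step drawn here, read from left to right, is a retro-hetero-Diels-Alder loss of carbon dioxide from a 3,6-dihydro-2-pyranone to a diene.

Two questions are open. How high is the saddle point? How far does that number differ from level to level? The saddle point and the minima on both sides were optimised at B3LYP-D3(BJ)/def2-SVP, and every other level is a single point on those geometries. What follows is electronic energy at B3LYP-D3(BJ)/def2-SVP in the gas phase wherever nothing else is named, with each barrier counted from the reactant at its lowest located minimum.

I take the shifts now. I begin with the two levels whose names open like the geometry's own. In electronic energy in the gas phase, the change from B3LYP-D3(BJ)/def2-SVP to B3LYP/6-31G(d)//B3LYP-D3(BJ)/def2-SVP moves the barrier, counted from the reactant at its lowest located minimum, by 0.3 kcal/mol, which counts as about the same. In electronic energy in the gas phase, the change from B3LYP-D3(BJ)/def2-SVP to B3LYP-D3(BJ)/def2-TZVP//B3LYP-D3(BJ)/def2-SVP lowers the barrier, counted from the reactant at its lowest located minimum, by 3.3 kcal/mol.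

Two levels with other names remain. In electronic energy in the gas phase, the change from B3LYP-D3(BJ)/def2-SVP to PBE0-D3(BJ)/def2-TZVP//B3LYP-D3(BJ)/def2-SVP raises the barrier, counted from the reactant at its lowest located minimum, by 2.8 kcal/mol. In electronic energy in the gas phase, the change from B3LYP-D3(BJ)/def2-SVP to M06-2X/6-311+G(d,p)//B3LYP-D3(BJ)/def2-SVP raises the barrier, counted from the reactant at its lowest located minimum, by 6.2 kcal/mol.

Now the barriers themselves, in the same order. My starting figure is a barrier of 43.0 kcal/mol in electronic energy above the reactant at its lowest located minimum at B3LYP-D3(BJ)/def2-SVP in the gas phase. Next I write down a barrier of 42.7 kcal/mol in electronic energy above the reactant at its lowest located minimum at B3LYP/6-31G(d)//B3LYP-D3(BJ)/def2-SVP in the gas phase. Then comes a barrier of 39.7 kcal/mol in electronic energy above the reactant at its lowest located minimum at B3LYP-D3(BJ)/def2-TZVP//B3LYP-D3(BJ)/def2-SVP in the gas phase. The calculation continues with a barrier of 45.8 kcal/mol in electronic energy above the reactant at its lowest located minimum at PBE0-D3(BJ)/def2-TZVP//B3LYP-D3(BJ)/def2-SVP in the gas phase. I close with a barrier of 49.1 kcal/mol in electronic energy above the reactant at its lowest located minimum at M06-2X/6-311+G(d,p)//B3LYP-D3(BJ)/def2-SVP in the gas phase.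

One question is left: what separates the two sides of the step once carbon dioxide and the chlorinated diene stand apart? I keep the same order of levels. I start from a reaction energy of 3.1 kcal/mol in electronic energy between the separate, relaxed molecules of the two sides at B3LYP-D3(BJ)/def2-SVP in the gas phase. Next stands a reaction energy of -0.7 kcal/mol in electronic energy between the separate, relaxed molecules of the two sides at B3LYP/6-31G(d)//B3LYP-D3(BJ)/def2-SVP in the gas phase. Then I note a reaction energy of -3.7 kcal/mol in electronic energy between the separate, relaxed molecules of the two sides at B3LYP-D3(BJ)/def2-TZVP//B3LYP-D3(BJ)/def2-SVP in the gas phase. After that comes a reaction energy of 4.8 kcal/mol in electronic energy between the separate, relaxed molecules of the two sides at PBE0-D3(BJ)/def2-TZVP//B3LYP-D3(BJ)/def2-SVP in the gas phase. I end on a reaction energy of 1.3 kcal/mol in electronic energy between the separate, relaxed molecules of the two sides at M06-2X/6-311+G(d,p)//B3LYP-D3(BJ)/def2-SVP in the gas phase.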